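`ClC[C:8](CCl)=[O+:9][O-:4].[OH2:6]`

Two chloromethyl groups sit on C8, the carbon of the carbonyl oxide. Next to C8 stands O9, which carries the formal positive charge, and the terminal oxygen O4 carries the formal negative charge. The partner is a single water molecule, in which O6 bears H6.

The step as drawn is `ClC[C:8](CCl)=[O+:9][O-:4].[OH2:6]>>ClC[C:8](CCl)([O:9][OH:4])[OH:6]`.

The step drawn here, read from left to right, is an addition of the O-H bond of a single water or alcohol molecule across a carbonyl oxide, computed in the gas phase.

What stands on each side? The left side has two molecules, the carbonyl oxide `[O-][O+]=C(CCl)CCl` and water `O`. The right side has one molecule, the hydroxy hydroperoxide `OOC(O)(CCl)CCl`, which carries no formal charge as drawn.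

Which bonds are new on the product side? C8-O6 forms, joining the water oxygen to the carbon of the carbonyl oxide. O4-H6 forms at the terminal oxygen, and this makes the hydroperoxide end.

Which bond is gone? O6-H6 breaks, and O6 stands as the hydroxy group on C8.

What becomes of the double bond drawn at C8? C8-O9 drops to a single bond.

Energies, geometries and harmonic frequencies alike come from B3LYP-D3(BJ)/def2-SVP, gas phase; each reaction energy is the difference between the separate, relaxed molecules of the two sides: what the product side has, less what the reactant side has; the class is one in which two molecules become one.

This step has an electronic reaction energy of -50.0 kcal/mol; with zero-point energy it stands at -45.3 kcal/mol: a correction of +4.7 kcal/mol.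

Joining two molecules into one turns part of their free motion into vibrations; each vibration holds zero-point energy even at absolute zero, and the product side carries more of that energy.

Across all classes, over 22,029 computed steps in which two molecules become one (none larger than 28 non-hydrogen atoms), the corrections centre on a median of +4.5 kcal/mol, with four in five between +3.4 kcal/mol and +5.6 kcal/mol; for a similar step of a class not counted here: add 4.5 kcal/mol to its electronic reaction energy; margin 1.1 kcal/mol. That margin comes from the classes counted, most of them cycloadditions, and holds less often outside them.

For the 95 steps counted in this class alone the correction has a median of +3.7 kcal/mol and spans +2.9 kcal/mol to +4.9 kcal/mol in four cases of five; this step lies inside that range.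

To estimate the reaction energy with zero-point energy of a further step of this class, add 3.7 kcal/mol to its electronic reaction energy and allow 1.2 kcal/mol, as far as that range reaches from the median; a margin here is on the correction alone, not on the reaction energy's own accuracy.

On this step, by the count of molecules alone, -50.0 kcal/mol plus 4.5 kcal/mol gives -45.5 kcal/mol, 0.2 kcal/mol from the computed -45.3 kcal/mol: inside the count's margin of 1.1 kcal/mol.

With the class known, -50.0 kcal/mol plus 3.7 kcal/mol comes to -46.3 kcal/mol, which leaves 1.0 kcal/mol to the computed -45.3 kcal/mol, inside the class's margin of 1.2 kcal/mol; on this step the rule by the count of molecules is the closer of the two.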